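At the reactant end of the path two separate molecules lie side by side: `C[C-:7]=[N+:4]=[C:3](C)C` and ethane, `C[CH3:2]`. In the charged partner the nitrogen N4 carries the formal positive charge and is drawn with a double bond to each of its carbon neighbours. One neighbour, C7, bears the formal negative charge and one methyl group. The other neighbour, C3, bears two methyl groups. In ethane the atoms that matter are the carbon C2 and one of its hydrogens, H2. The product is a single molecule, `C/[CH:7]=[N:4]/[C:3](C)(C)[CH2:2]C`. Reading the two sides against each other gives the list of changes. C7-H2 forms, and the carbon that was drawn as an anion becomes the carbon end of a carbon-nitrogen double bond. C3-C2 forms, and C3 ends up with four carbon or nitrogen neighbours: two methyl groups, the ethyl group and N4. C2-H2 breaks, so ethane is split into a hydrogen and an ethyl group, each delivered to a different carbon of the three-atom chain C7, N4, C3. C3-N4 drops to a single bond, while the formal charges vanish.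

The drawing leaves several things open. Where do the atoms stand at the start of the stretch in which the bonds change, and what has the energy become there? Where on that stretch does the transition state lie, and how high is it? How does the hydrogen transfer stand at the top? Does the path pause anywhere between the hydrogen transfer and the closing of the carbon-carbon bond?

Two conventions are needed for what comes next: the bond orders are of Wiberg's kind, in the IAO basis and the charges are IAO charges, and barriers are counted from the complex of the two partners; unless something else is named they are given in electronic energy, in the gas phase, at B3LYP-D3(BJ)/def2-SVP. The place to look at the outset is H2, still attached to C2 and facing C7, with C3 and C2 apart: at 1% of the stretch of the path in which the bonds change the electronic energy at B3LYP-D3(BJ)/def2-SVP in the gas phase is 14.8 kcal/mol above the complex of the two partners, with C7-H2 at 1.92 Å (bond order 0.06), C3-C2 at 2.85 Å (0.02), C2-H2 at 1.09 Å (0.90).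

The next thing to locate is the top of the profile. In the calculation, the transition state comes at 41% of the stretch of the path in which the bonds change, and judged by how far the bond changes have come, the transition state is central. The climb to it comes out as a barrier of 37.0 kcal/mol in electronic energy above the complex of the two partners at B3LYP-D3(BJ)/def2-SVP in the gas phase. A single-point energy on the same geometries yields a barrier of 39.3 kcal/mol in electronic energy above the complex of the two partners at ωB97M-V/def2-TZVP//B3LYP-D3(BJ)/def2-SVP in the gas phase.

The hydrogen H2 sits between two carbons at this point, and the question is how its two bonds compare. According to the computed bond orders, at the transition state, C7-H2 and C2-H2 are about equally far along. The midpoints of the three changes can be placed on the same scale: C7-H2 reaches half of its change at 40% of the stretch of the path in which the bonds change, C2-H2 reaches half of its change at 40% of that stretch, and C3-C2 reaches half of its change at 48% of that stretch. As for a pause on the way, the path has a single stage.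

What remains is the product end, where the distance between C3 and C2 is the quantity to watch: at 97% of the stretch of the path in which the bonds change the electronic energy at B3LYP-D3(BJ)/def2-SVP in the gas phase is 3.6 kcal/mol below the complex of the two partners, with C7-H2 at 1.10 Å (bond order 0.91), C3-C2 at 2.04 Å (0.84), C2-H2 at 2.10 Å (0.02).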